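What sits at the reacting atoms? In `CC[C:9](C)=[N+:4]=[N-:8]`, C9 carries a methyl group and an ethyl group and is double-bonded to N4. N4 bears a formal positive charge and is double-bonded to N8, the end nitrogen, which bears a formal negative charge. In `FC(F)(F)[C:6]#[CH:5]`, C6 carries the trifluoromethyl group, C5 carries a hydrogen, and a triple bond joins the two carbons.

The reaction as drawn is `CC[C:9](C)=[N+:4]=[N-:8].FC(F)(F)[C:6]#[CH:5]>>CC[C@@:9]1(C)[N:4]=[N:8][CH:5]=[C:6]1C(F)(F)F`. As drawn, from left to right, this step is a 1,3-dipolar cycloaddition of a diazo compound to an alkyne.

Which end meets which end? The diazo compound offers C9 and N8, and the alkyne offers C5 and C6. As drawn, C9 meets C6, the alkyne carbon with the trifluoromethyl group, and N8 meets C5, the alkyne carbon with the hydrogen. Two bonds form, C9-C6 and N8-C5, and no bond breaks.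

What becomes of the bonds already present? C9-N4 drops to a single bond. C6-C5 drops to a double bond. The formal charges on N4 and N8 are gone in the product as drawn.

What do the reacting atoms form at the saddle point? There, C9, N4, N8, C5 and C6 form a ring of five atoms.

What is new in the product? It carries a five-membered ring, closed by the new bonds C9-C6 and N8-C5. C9 now bears four single bonds, to the methyl group, the ethyl group, N4 and C6, and it is a stereocentre as drawn. C5 bears its hydrogen and N8, and C6 bears the trifluoromethyl group and C9.

Electronic energies in the gas phase, barriers from the separated molecules; both levels on geometries from B3LYP-D3(BJ)/def2-SVP. The barrier of this step: 9.4 kcal/mol at B3LYP/def2-SVP; 2.2 kcal/mol at B3LYP-D3(BJ)/def2-SVP; the move, -7.2 kcal/mol. Its class, 226 steps computed alike, has a median of -7.9 kcal/mol for that change, with eight of ten from -9.7 kcal/mol to -6.2 kcal/mol: this step lies inside that span. What to allow for on a next step of this class computed alike: 1.8 kcal/mol around the barrier at B3LYP/def2-SVP with the class's median added, as in eight of ten or more of these steps. For this step the sum is 1.5 kcal/mol and the barrier at B3LYP-D3(BJ)/def2-SVP 2.2 kcal/mol: 0.7 kcal/mol apart, within the allowance.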